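At the reacting atoms the drawing shows a ring nitrogen in one molecule and a peroxy acid group in the other: `c1cc[n:9]cc1.Clc1ccc([C:4](=[O:8])[O:7][OH:5])cc1>>c1cc[n+:9]([O-:5])cc1.Clc1ccc([C:4]([OH:8])=[O:7])cc1`. As drawn, from left to right, this step is an oxidation of a pyridine at nitrogen to its N-oxide by a peracid. N9 is the one nitrogen of a six-membered ring with five carbons, and its two bonded neighbours are ring carbons that each carry a hydrogen. N9 itself carries neither hydrogen nor substituent. In the second molecule, C4 bears a doubly bonded O8 and a singly bonded O7, and its third bond goes to a benzene ring with a chlorine atom para to C4. O7 is linked to O5, and O5 ends the chain with H5. Neither reactant carries a formal charge. The new bond N9-O5 forms and O5-O7 breaks, as O5 passes from O7 to N9. O5-H5 breaks and H5-O8 forms, as H5 passes from O5 to O8. C4-O8 drops to a single bond, and O7-C4 rises to a double bond. On the product side, N9 carries a formal positive charge and O5, bonded to N9 alone, a formal negative charge. O8 bears the former H5, and O7 is the carbonyl oxygen of the carboxylic acid group on the chlorinated ring. Every barrier is taken from the separated molecules; no structure was relaxed in a solvent model: each such model acts on the gas-phase geometries as they are; the level is B3LYP-D3(BJ)/def2-SVP throughout, and the kind of energy is electronic. This step's barrier is 10.1 kcal/mol in the gas phase and 5.0 kcal/mol in a conductor-like polarizable continuum model of acetonitrile; the shift with the change of medium is -5.1 kcal/mol. Looking at all 56 counted steps of this class, the same change of medium shifts the barrier by -4.6 kcal/mol in the median, and by -5.3 kcal/mol to -3.6 kcal/mol in eight of ten; this step is one of the counted; it lies within that span. Turning to a further step of this class, the barrier in the gas phase less 4.6 kcal/mol serves as the estimate of the one in the conductor-like model of acetonitrile, plus or minus 1.0 kcal/mol (so far does the span reach from its median); the margin speaks of the shift alone and leaves open whether the continuum model is right. On the present step 10.1 kcal/mol less 4.6 kcal/mol comes out at 5.5 kcal/mol; the calculation in the conductor-like model of acetonitrile gives 5.0 kcal/mol, and that leaves 0.5 kcal/mol, inside the margin; had nothing been taken off, 5.1 kcal/mol would lie between the two.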